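Drawn out, the dipole `[CH2:1]=[N+:4]=[N-:6]` is a chain of three atoms: the methylene carbon C1, the central nitrogen N4 and the terminal nitrogen N6. The alkene `C[C:5](CO)=[CH2:2]` has an unsubstituted methylene end, C2, and a carbon C5 that carries a methyl group and a hydroxymethyl group. In the product `C[C@:5]1(CO)[N:6]=[N:4][CH2:1][CH2:2]1` two bonds are new, C1-C2 and N6-C5, and C2-C5 and C1-N4 each drop to a single bond. The reacting atoms form a ring of five at the transition state.

How high would the climb be, judged from the structures alone? The forecaster reasoned that the carbon end of a reactive dipole meets the open end of the alkene, so it expected no penalty from the orientation. It thought that the two substituents on the double bond would do nothing to activate it. The approach of the nitrogen end to the substituted carbon was expected to add something to the barrier.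

And the energy of the reaction? The forecaster argued that two pi bonds are exchanged for two sigma bonds, and it expected a strong release of energy.

A convention comes before any value: the level is ωB97M-V/def2-TZVP//B3LYP-D3(BJ)/def2-SVP in the gas phase and the energies are given in electronic energy, unless something else is named; a barrier is counted from the separated molecules. For this saddle point the calculation gives a barrier of 17.3 kcal/mol in electronic energy above the separated molecules at ωB97M-V/def2-TZVP//B3LYP-D3(BJ)/def2-SVP in the gas phase. On the height of the climb, the blind forecast of 16.0 kcal/mol for the barrier in electronic energy above the separated molecules at ωB97M-V/def2-TZVP//B3LYP-D3(BJ)/def2-SVP in the gas phase lies 1.3 kcal/mol under the calculated value and counts as a hit. The blind forecast of -38.0 kcal/mol for the reaction energy in electronic energy between the separate, relaxed molecules of the two sides at ωB97M-V/def2-TZVP//B3LYP-D3(BJ)/def2-SVP in the gas phase lies 3.8 kcal/mol over the calculated value.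

What does the kind of energy do to this number? Zero-point energy is the vibrational energy that a molecule keeps even in its ground state. With it included one finds a barrier of 19.1 kcal/mol in electronic energy with zero-point energy above the separated molecules at ωB97M-V/def2-TZVP//B3LYP-D3(BJ)/def2-SVP in the gas phase. The enthalpy version is a barrier of 18.2 kcal/mol in enthalpy above the separated molecules at ωB97M-V/def2-TZVP//B3LYP-D3(BJ)/def2-SVP in the gas phase. In harmonic free energy the same saddle point stands at a barrier of 30.5 kcal/mol in free energy (harmonic, 1 atm) above the separated molecules at ωB97M-V/def2-TZVP//B3LYP-D3(BJ)/def2-SVP in the gas phase. Treating the low modes differently leads to a barrier of 30.7 kcal/mol in free energy (low modes after Grimme, 1 atm) above the separated molecules at ωB97M-V/def2-TZVP//B3LYP-D3(BJ)/def2-SVP in the gas phase. Changing the standard state as well yields a barrier of 28.8 kcal/mol in free energy (low modes after Grimme, 1 M) above the separated molecules at ωB97M-V/def2-TZVP//B3LYP-D3(BJ)/def2-SVP in the gas phase.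

What do other levels say on the same geometries? Side by side, keeping the structures of the saddle point and of the minima on both sides as B3LYP-D3(BJ)/def2-SVP gave them, the barrier in electronic energy above the separated molecules in the gas phase is 13.0 kcal/mol at B3LYP-D3(BJ)/def2-SVP, 17.8 kcal/mol at B3LYP/6-31G(d), 12.7 kcal/mol at PBE0-D3(BJ)/def2-SVP, 16.4 kcal/mol at ωB97X-D/def2-SVP and 17.3 kcal/mol at ωB97M-V/def2-TZVP.

Which shifts come with a solvent model? For acetonitrile, going from the gas phase to a conductor-like polarizable continuum model of acetonitrile at B3LYP-D3(BJ)/def2-SVP, in electronic energy, raises the barrier, counted from the separated molecules, by 1.2 kcal/mol, whereas going from the gas phase to the SMD (solvation model based on density) continuum model of acetonitrile at B3LYP-D3(BJ)/def2-SVP, in electronic energy, moves the barrier, counted from the separated molecules, by 0.1 kcal/mol, which counts as about the same. For toluene, going from the gas phase to a conductor-like polarizable continuum model of toluene at B3LYP-D3(BJ)/def2-SVP, in electronic energy, moves the barrier, counted from the separated molecules, by 0.7 kcal/mol, which counts as about the same, and going from the gas phase to the SMD (solvation model based on density) continuum model of toluene at B3LYP-D3(BJ)/def2-SVP, in electronic energy, moves the barrier, counted from the separated molecules, by 0.5 kcal/mol, which counts as about the same.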